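`CO[C:8]1=[C:2](OC)[C@H:9](OC(F)(F)F)[C:4]1=O`

Notes on this one. Groups first: a methoxy group sits on C8 and another on C2, the two ends of the ring double bond. C9, next to C2, bears a hydrogen and a trifluoromethoxy group, joined through its oxygen. C4, next to C8, is the carbonyl carbon and bears nothing beyond its oxygen. The step as drawn: `CO[C:8]1=[C:2](OC)[C@H:9](OC(F)(F)F)[C:4]1=O>>CO[C:8](/[C:2](OC)=[CH:9]/OC(F)(F)F)=[C:4]=O`. As drawn, from left to right, this step is an electrocyclic ring opening of a cyclobutenone to a vinylketene.

The reactant, `CO[C:8]1=[C:2](OC)[C@H:9](OC(F)(F)F)[C:4]1=O`, is a single carbocycle of four atoms. Going round it by labels: C8 is double-bonded to C2, C2 is singly bonded to C9, C9 to C4, and C4 back to C8. C9 is the one saturated ring carbon, and it is a stereocentre as drawn. The three fluorines stand on the methyl carbon of the trifluoromethoxy group, one oxygen away from C9, and both methoxy groups are joined to the ring through oxygen as well.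

Reading from one drawing to the other, one bond breaks and none forms; the other three changes are changes of order. C4-C9 breaks, and the product, `CO[C:8](=[C:4]=O)/[C:2](=[CH:9]/OC(F)(F)F)OC`, is an open chain. C4-C8 rises to a double bond. C4 keeps its oxygen and now carries two double bonds, one to C8 and one to that oxygen: this is the ketene carbon. C8-C2 drops to a single bond, and this link joins the ketene unit to the vinyl unit, with C8 and C2 each keeping a methoxy group. C2-C9 rises to a double bond, drawn with a defined geometry. C9 keeps its hydrogen and its trifluoromethoxy group, and its stereocentre is gone.

Both barriers count from the minimum at the reactant end of the path, at B3LYP-D3(BJ)/def2-SVP, with geometries and harmonic frequencies of that level, as an ideal gas at 298.15 K and 1 atm; in this class one molecule passes through the saddle point. A Gibbs free energy of activation adds to the electronic barrier the changes in zero-point energy, thermal enthalpy and, times minus the temperature, entropy. In electronic energy 27.1 kcal/mol, in free energy 25.5 kcal/mol: this reaction's correction comes to -1.6 kcal/mol. 96 reactions counted for the class: a median correction of -1.4 kcal/mol, four in five between -2.0 kcal/mol and -1.0 kcal/mol; here it lies inside that range. What to try on a further reaction of the class: take off 1.4 kcal/mol, allow a margin of 0.6 kcal/mol; at least four cases in five stayed inside that. Here: 25.7 kcal/mol with the median correction, 25.5 kcal/mol by the calculation: 0.2 kcal/mol apart, inside the margin.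

How often such an estimate holds was counted on some computed cases of the class; for further cases it may hold less often.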